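Start with the groups at the reacting atoms, as drawn in `CC(=O)[N-:7][N+:3](C)=[CH2:6].C[CH:2]=[CH2:1]>>CC(=O)[N:7]1[N:3](C)[CH2:6][CH2:1][C@H:2]1C`. As drawn, from left to right, this step is a 1,3-dipolar cycloaddition of an azomethine imine to an alkene.

The azomethine imine is `CC(=O)[N-:7][N+:3](C)=[CH2:6]`, a chain of three atoms: C6, N3 and N7. C6 is a methylene end, with two hydrogens and a double bond to N3. N3 is the middle atom and carries the formal plus charge and a methyl group. N7 is the other end of the chain and carries the formal minus charge and an acetyl group, whose carbonyl carbon is bonded straight to N7. The alkene is propene, `C[CH:2]=[CH2:1]`. C1 is its unsubstituted end, a methylene carbon with two hydrogens. C2 is the other alkene carbon, with one hydrogen and a methyl group.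

The two ends of the three-atom chain pair up with the two alkene carbons: C6 with C1, and N7 with C2. Two bonds form, C6-C1 and N7-C2. C6-N3 drops to a single bond, and C1-C2 drops to a single bond. The transition state of this step has the exo shape.

The product, `CC(=O)[N:7]1[N:3](C)[CH2:6][CH2:1][C@H:2]1C`, holds a new five-membered ring of N7, N3, C6, C1 and C2, with the two nitrogens adjacent and both formal charges gone. C6 and C1 are now neighbouring ring methylenes. N7 keeps its acetyl group and N3 its methyl group. C2 is now a stereocentre, bearing N7, C1, its methyl group and one hydrogen.

The geometries come from B3LYP-D3(BJ)/def2-SVP; the barriers, electronic energies in the gas phase, count from the separated molecules. The barrier of this step: 5.7 kcal/mol at B3LYP-D3(BJ)/def2-SVP; 11.2 kcal/mol at ωB97M-V/def2-TZVP; the move, +5.5 kcal/mol. The class's own record, 95 steps computed alike: a median move of +5.7 kcal/mol, eight of ten from +5.0 kcal/mol to +7.1 kcal/mol: this step lies inside that span. What to allow for on a next step of this class computed alike: 1.4 kcal/mol around the barrier at B3LYP-D3(BJ)/def2-SVP with the class's median added, as in eight of ten or more of these steps. Tried on this step: 11.4 kcal/mol expected, 11.2 kcal/mol found at ωB97M-V/def2-TZVP: off by 0.2 kcal/mol, inside the allowance.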